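What sits on the atoms that react? The step as drawn is `[C-:5]#[O+:7].NC(=O)[C:9](=O)[NH2:2]>>NC(=O)[C:9](=O)[C:5](=[O:7])[NH2:2]`. In `NC(=O)[C:9]([NH2:2])=O` two amide groups are joined carbon to carbon. C9 is the carbonyl carbon of one of them, so it bears a carbonyl oxygen, the amino nitrogen N2 and, as its neighbour, the carbonyl carbon of the other amide group. The partner `[C-:5]#[O+:7]` has two atoms, with a formal negative charge on C5 and a formal positive charge on O7. On the right, C5 stands between C9 and N2 and carries O7 as a carbonyl oxygen, while the other amide group appears unchanged. Reading the two sides against each other: C5-C9 forms, C5-N2 forms, and C9-N2 breaks. C5-O7 is drawn triple on the left and double on the right.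

What has to be known before a barrier for this step means anything? Where its structures came from. The saddle point and the minima on both sides were optimised at B3LYP-D3(BJ)/def2-SVP in the gas phase. At that saddle point, three of the four labelled atoms form a ring, and a bond that changes lies outside it. Every other level named below is a single point on those geometries.

Two questions stay open. How high is the barrier? And how far does that number differ from level to level? What follows is electronic energy at B3LYP-D3(BJ)/def2-SVP in the gas phase wherever nothing else is named, with each barrier counted from the separated molecules. For this step the calculation finds a barrier in electronic energy above the separated molecules at B3LYP-D3(BJ)/def2-SVP in the gas phase that comes to 56.5 kcal/mol.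

What do other levels give for the same step? The next one to ask keeps the basis set of the geometries. The calculation arrives at a barrier in electronic energy above the separated molecules at B3LYP/def2-SVP//B3LYP-D3(BJ)/def2-SVP in the gas phase that comes to 59.4 kcal/mol. Going from B3LYP-D3(BJ)/def2-SVP to B3LYP/def2-SVP//B3LYP-D3(BJ)/def2-SVP, in electronic energy in the gas phase, raises the barrier, counted from the separated molecules, by 2.9 kcal/mol.

A sceptic then asks about a change of both functional and basis set. Such single points give the step a barrier in electronic energy above the separated molecules at M06-2X/def2-TZVP//B3LYP-D3(BJ)/def2-SVP in the gas phase that comes to 62.3 kcal/mol. Going from B3LYP-D3(BJ)/def2-SVP to M06-2X/def2-TZVP//B3LYP-D3(BJ)/def2-SVP, in electronic energy in the gas phase, raises the barrier, counted from the separated molecules, by 5.8 kcal/mol.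

What happens when that basis set stays and another functional takes over? Here the step has a barrier in electronic energy above the separated molecules at ωB97M-V/def2-TZVP//B3LYP-D3(BJ)/def2-SVP in the gas phase that comes to 62.7 kcal/mol. Going from B3LYP-D3(BJ)/def2-SVP to ωB97M-V/def2-TZVP//B3LYP-D3(BJ)/def2-SVP, in electronic energy in the gas phase, raises the barrier, counted from the separated molecules, by 6.2 kcal/mol.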